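`FC(F)[C:4]#[N+:6][S-:2].FC(F)(F)Oc1ccc([C:1]#[N:9])cc1`

Which bonds have to be made and broken among C4, N6 and S2 on one side and C1 and N9 on the other? Read them off the reaction as drawn: `FC(F)[C:4]#[N+:6][S-:2].FC(F)(F)Oc1ccc([C:1]#[N:9])cc1>>FC(F)[c:4]1[n:6][s:2][c:1](-c2ccc(OC(F)(F)F)cc2)[n:9]1`. As drawn, from left to right, this step is a 1,3-dipolar cycloaddition of a nitrile sulfide to a nitrile.

Start with the left-hand molecule, `FC(F)[C:4]#[N+:6][S-:2]`. It is the nitrile sulfide, a chain of three reacting atoms: C4 is joined by a triple bond to N6, and N6 is joined by a single bond to S2. As drawn, N6 carries a formal positive charge and S2 a formal negative charge. What does C4 bear beyond that chain? A difluoromethyl group, whose carbon has two fluorines and one hydrogen.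

Now the right-hand molecule, `[N:9]#[C:1]c1ccc(OC(F)(F)F)cc1`, the nitrile. Its reacting atoms are C1 and N9, joined by a triple bond. N9 is the end of the molecule and bears nothing else. C1 bears a benzene ring, and the para position of that ring carries a trifluoromethoxy group, attached through its oxygen.

So what changes? Two bonds form. C4-N9 joins the carbon end of the nitrile sulfide to the nitrogen of the nitrile, and S2-C1 joins the sulfur end to the nitrile carbon. Does any bond break outright? None does: C4-N6 and N9-C1 both remain, and each goes down in bond order from the triple bond drawn on the left.

The product, `FC(F)[c:4]1[n:6][s:2][c:1](-c2ccc(OC(F)(F)F)cc2)[n:9]1`, has one new ring of five atoms, C4, N6, S2, C1 and N9, uncharged as drawn. In it C4 bears the difluoromethyl group, C1 bears the substituted benzene ring, and N6, S2 and N9 bear no substituent.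

Counted from the separated molecules; in this class two molecules meet at the saddle point; all at B3LYP-D3(BJ)/def2-SVP, geometries and harmonic frequencies too, as ideal gases at 298.15 K and 1 atm each. A Gibbs free energy of activation adds to the electronic barrier the changes in zero-point energy, thermal enthalpy and, times minus the temperature, entropy. 2.1 kcal/mol in electronic energy, 14.8 kcal/mol in free energy: a correction of +12.7 kcal/mol. Two molecules become one unit at the saddle point, so free motion turns into vibration: the entropy term alone comes to +12.2 kcal/mol. Four in five of 30 counted reactions of the class show a correction from +11.7 kcal/mol to +13.9 kcal/mol, median +12.6 kcal/mol; here it lies inside that range. Among these reactions a correction of +12.6 kcal/mol brought the electronic barrier to the one in free energy, within a margin of 1.3 kcal/mol, in at least four cases in five. For this reaction the sum is 14.7 kcal/mol, the computed barrier 14.8 kcal/mol: a gap of 0.1 kcal/mol, inside the margin.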